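Bonds to make and break in `[CH:1]#[N+:7][NH-:5].C[C:4]#[C:9]c1ccccc1>>C[c:4]1[nH:5][n:7][cH:1][c:9]1-c1ccccc1`: C1-C9 and N5-C4 form, while the triple bonds C1-N7 and C9-C4 each drop to a double bond, reading the product with alternating ring bonds. As drawn, from left to right, this step is a 1,3-dipolar cycloaddition of a nitrile imine to an alkyne.

Now the partners, atom by atom. The three-atom partner is a bare chain of C1, N7 and N5. C1 carries one hydrogen and is triple-bonded to N7, N7 has the formal positive charge, and N5 has the formal negative charge and one hydrogen. There is no aryl or alkyl group at either end of this chain, just those two hydrogens. The alkyne is internal: C4 carries a methyl group, C9 carries a phenyl ring, and the two ends of the triple bond differ.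

The labels say which way round the partners meet. C1, the carbon end of the chain, bonds to C9, the phenyl-bearing carbon. N5, the nitrogen end, bonds to C4, the methyl-bearing carbon. At the saddle point the reacting atoms C1, N7, N5, C4 and C9 form a ring of five atoms.

No bond breaks outright here, and no hydrogen changes its atom. What is new in the product is a five-membered pyrazole ring, closed by C1-C9 and N5-C4, with the formal charges gone. C4 now bears the methyl group and N5, C9 bears the phenyl ring and C1, and N5 keeps its hydrogen as the ring's one hydrogen-bearing nitrogen.

Both barriers are electronic energies in the gas phase, counted from the separated molecules, on geometries from B3LYP-D3(BJ)/def2-SVP. 13.0 kcal/mol at M06-2X/def2-TZVP, 11.2 kcal/mol at ωB97M-V/def2-TZVP: this step's barrier moves by -1.8 kcal/mol between the two. Its class, 103 steps computed alike, has a median of -1.5 kcal/mol for that change, with eight of ten from -2.1 kcal/mol to -1.1 kcal/mol: this step lies inside that span. The barrier at M06-2X/def2-TZVP with the class's median added came within 0.6 kcal/mol of the barrier at ωB97M-V/def2-TZVP in eight of ten or more of these steps: allow for as much on a next step of the class. For this step the sum is 11.5 kcal/mol and the barrier at ωB97M-V/def2-TZVP 11.2 kcal/mol: 0.3 kcal/mol apart, within the allowance; with nothing added the two barriers lie 1.8 kcal/mol apart; this step is one of the 103 steps counted.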